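I start with the drawing: `[F-:3].Cc1ccc(C[S@@+:7](C)[CH3:2])cc1>>[F:3][CH3:2].Cc1ccc(C[S:7]C)cc1`. S7 carries a positive charge and three carbon groups: the methyl carbon C2, a second methyl group, and a methylene group that links it to a benzene ring with a methyl group at the para position. F3 is a bare fluoride with a negative charge. C2 holds three hydrogens and S7. So F3-C2 forms and C2-S7 breaks, and S7 ends up as a neutral sulfide with two carbon groups.

The step drawn here, read from left to right, is a bimolecular nucleophilic substitution at an onium salt by an anion.

Now I want the barrier, and one saddle point can carry several figures. How high is it? How far does the figure move when I change the kind of energy? How far does it move when I change the level on the same structures? I take these in that order.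

I fix the ground rules before any energy: read every energy as electronic energy at ωB97M-V/def2-TZVP on geometries from B3LYP-D3(BJ)/ma-def2-SVP (with p functions on hydrogen) in a conductor-like polarizable continuum model of acetonitrile unless the sentence names something else, and every barrier as measured from the complex of the two partners; the geometries were optimised in that medium too.

My starting value from the calculation is a 23.0 kcal/mol barrier at ωB97M-V/def2-TZVP//B3LYP-D3(BJ)/ma-def2-SVP (with p functions on hydrogen) in a conductor-like polarizable continuum model of acetonitrile, in electronic energy, above the complex of the two partners.

Now I walk from one kind of energy to the next. Zero-point energy is the vibrational energy that a molecule keeps even in its vibrational ground state. Including it, I arrive at a 22.1 kcal/mol barrier at ωB97M-V/def2-TZVP//B3LYP-D3(BJ)/ma-def2-SVP (with p functions on hydrogen) in a conductor-like polarizable continuum model of acetonitrile, in electronic energy with zero-point energy, above the complex of the two partners. Next comes enthalpy, and I write down a 22.0 kcal/mol barrier at ωB97M-V/def2-TZVP//B3LYP-D3(BJ)/ma-def2-SVP (with p functions on hydrogen) in a conductor-like polarizable continuum model of acetonitrile, in enthalpy, above the complex of the two partners. Then comes free energy, where I note a 21.6 kcal/mol barrier at ωB97M-V/def2-TZVP//B3LYP-D3(BJ)/ma-def2-SVP (with p functions on hydrogen) in a conductor-like polarizable continuum model of acetonitrile, in free energy (harmonic, 1 atm), above the complex of the two partners. The low modes get their own treatment now, and I write down a 21.8 kcal/mol barrier at ωB97M-V/def2-TZVP//B3LYP-D3(BJ)/ma-def2-SVP (with p functions on hydrogen) in a conductor-like polarizable continuum model of acetonitrile, in free energy (low modes after Grimme, 1 atm), above the complex of the two partners. The standard state is the last thing on this ladder. I switch it and take a 21.6 kcal/mol barrier at ωB97M-V/def2-TZVP//B3LYP-D3(BJ)/ma-def2-SVP (with p functions on hydrogen) in a conductor-like polarizable continuum model of acetonitrile, in free energy (harmonic, 1 M), above the complex of the two partners. With both changes in place, I land on a 21.8 kcal/mol barrier at ωB97M-V/def2-TZVP//B3LYP-D3(BJ)/ma-def2-SVP (with p functions on hydrogen) in a conductor-like polarizable continuum model of acetonitrile, in free energy (low modes after Grimme, 1 M), above the complex of the two partners.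

I walk the ladder once more at the level of the geometry, for two kinds of free energy. At B3LYP-D3(BJ)/ma-def2-SVP (with p functions on hydrogen) in a conductor-like polarizable continuum model of acetonitrile, free energy (harmonic, 1 atm) in place of electronic energy lowers the barrier, counted from the complex of the two partners, by 1.4 kcal/mol. At B3LYP-D3(BJ)/ma-def2-SVP (with p functions on hydrogen) in a conductor-like polarizable continuum model of acetonitrile, free energy (low modes after Grimme, 1 M) in place of electronic energy lowers the barrier, counted from the complex of the two partners, by 1.2 kcal/mol.

Now I hold the kind of energy still and change the level. Level after level on the same structures (the saddle point and the minima on both sides, from B3LYP-D3(BJ)/ma-def2-SVP (with p functions on hydrogen)), the barrier in electronic energy above the complex of the two partners in a conductor-like polarizable continuum model of acetonitrile reads 19.7 kcal/mol at B3LYP-D3(BJ)/ma-def2-SVP (with p functions on hydrogen), 19.6 kcal/mol at B3LYP-D3(BJ)/def2-TZVP, 23.5 kcal/mol at ωB97X-D/def2-TZVP and 23.0 kcal/mol at ωB97M-V/def2-TZVP.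

One question remains: where does the step lead? The path shows a -7.6 kcal/mol reaction energy at B3LYP-D3(BJ)/ma-def2-SVP (with p functions on hydrogen) in a conductor-like polarizable continuum model of acetonitrile, in electronic energy, between the minima at the two ends of the path. The step has a -11.3 kcal/mol reaction energy at ωB97M-V/def2-TZVP//B3LYP-D3(BJ)/ma-def2-SVP (with p functions on hydrogen) in a conductor-like polarizable continuum model of acetonitrile, in electronic energy, between the minima at the two ends of the path.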